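`N[C:5]([N+:1]#[C:8][O-])=[CH2:2]`

At the saddle point the reacting atoms N1, C8, C2 and C5 form a ring of four atoms, and every bond that changes in this step as drawn lies within it, except the bond from C8 to its oxygen. The reactant `N[C:5]([N+:1]#[C:8][O-])=[CH2:2]` is an open chain. C5 carries an amino group, a double bond to the methylene carbon C2, and a single bond to N1. N1 bears a formal positive charge and is drawn with a triple bond to C8, whose oxygen bears the formal negative charge. The product `N[C:5]1=[N:1][C:8](=O)[CH2:2]1` is a ring of four atoms as drawn, with a carbonyl group at C8.

Reading one structure against the other gives the list of changes. C2-C8 forms, and it is the one new bond. N1-C8 drops to a single bond. C5-C2 drops to a single bond. C5-N1 rises to a double bond, and so does the bond from C8 to its oxygen. No bond breaks, and the amino group on C5 is attached in the same way on both sides.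

The drawn structures say nothing about the cost of closing the chain. How high is the barrier, and where does the ring compound lie relative to the open chain? A second question concerns the number itself. A barrier is always a barrier at some level, so how far does this one differ between the levels applied to this saddle point? The saddle point and the minima on both sides were optimised at B3LYP-D3(BJ)/def2-SVP, and the other levels are single points on those structures.

A convention is needed at this point: unless something else is named, an energy here is an electronic energy at B3LYP-D3(BJ)/def2-SVP in the gas phase, and a barrier is counted from the minimum at the reactant end of the path. For the closure, the optimisation yields a barrier in electronic energy above the minimum at the reactant end of the path at B3LYP-D3(BJ)/def2-SVP in the gas phase that comes to 28.7 kcal/mol. Between the two ends of the path lies a 7.7 kcal/mol reaction energy in electronic energy between the minima at the two ends of the path at B3LYP-D3(BJ)/def2-SVP in the gas phase.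

The nearest level by name omits the dispersion term. There the calculation finds a barrier in electronic energy above the minimum at the reactant end of the path at B3LYP/def2-SVP//B3LYP-D3(BJ)/def2-SVP in the gas phase that comes to 28.9 kcal/mol, along with a 7.4 kcal/mol reaction energy in electronic energy between the minima at the two ends of the path at B3LYP/def2-SVP//B3LYP-D3(BJ)/def2-SVP in the gas phase. As for the correction itself, at B3LYP-D3(BJ)/def2-SVP, in electronic energy, the D3(BJ) dispersion term moves the barrier, counted from the minimum at the reactant end of the path, by 0.2 kcal/mol, which counts as about the same.

The remaining level differs in both functional and basis set. It returns a barrier in electronic energy above the minimum at the reactant end of the path at ωB97M-V/def2-TZVP//B3LYP-D3(BJ)/def2-SVP in the gas phase that comes to 25.9 kcal/mol, and for the two minima a 2.1 kcal/mol reaction energy in electronic energy between the minima at the two ends of the path at ωB97M-V/def2-TZVP//B3LYP-D3(BJ)/def2-SVP in the gas phase. Set against the level of the geometry, in electronic energy in the gas phase, the change from B3LYP-D3(BJ)/def2-SVP to ωB97M-V/def2-TZVP//B3LYP-D3(BJ)/def2-SVP lowers the barrier, counted from the minimum at the reactant end of the path, by 2.8 kcal/mol.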